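A: The bonds to name stand in this drawing: `CN(C)C(=O)[C@@:2]1(C(F)(F)F)[CH2:4][C:7](=O)[O:1]1>>CN(C)C(=O)[C:2](C(F)(F)F)=[O:1].O=[C:7]=[CH2:4]`. C4-C2 breaks, O1-C7 breaks, C4-C7 rises to a double bond and C2-O1 rises to a double bond.

B: Which atoms carry what?

A: C2 bears the trifluoromethyl group and the dimethylamide group, and it is bonded to O1 and C4. C4 is a methylene carbon between C2 and C7. C7 carries a carbonyl oxygen and closes the ring through O1.

B: Then the four-membered ring of `CN(C)C(=O)[C@@]1(C(F)(F)F)CC(=O)O1` comes apart into two molecules.

A: Those are `CN(C)C(=O)[C:2](=[O:1])C(F)(F)F`, which keeps C2 and O1, and `[CH2:4]=[C:7]=O`, which keeps C4 and C7. The step drawn here, read from left to right, is a [2+2] cycloreversion of a beta-lactone to a ketene and a carbonyl compound.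

B: How high is the saddle point on the way there? What does "the barrier" mean, when one saddle point can be counted in several kinds of energy, at several levels and in several media? And where does the step end?

A: Let us pin down the convention. Unless something else is named, an energy here is an electronic energy at ωB97M-V/def2-TZVP on geometries from B3LYP-D3(BJ)/def2-SVP in the gas phase, and a barrier is counted from the reactant at its lowest located minimum. For this step, the calculation arrives at a 51.4 kcal/mol barrier in electronic energy above the reactant at its lowest located minimum at ωB97M-V/def2-TZVP//B3LYP-D3(BJ)/def2-SVP in the gas phase.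

B: Which number comes with the vibrations of the saddle point and the reactant?

A: Next on the ladder is a 48.1 kcal/mol barrier in electronic energy with zero-point energy above the reactant at its lowest located minimum at ωB97M-V/def2-TZVP//B3LYP-D3(BJ)/def2-SVP in the gas phase.

B: And the enthalpy of activation, what is that in one line?

A: It is the heat taken up per mole at constant pressure on passing to the saddle point. The step carries a 48.5 kcal/mol barrier in enthalpy above the reactant at its lowest located minimum at ωB97M-V/def2-TZVP//B3LYP-D3(BJ)/def2-SVP in the gas phase.

B: Now the free energy.

A: Here we reach a 47.9 kcal/mol barrier in free energy (harmonic, 1 atm) above the reactant at its lowest located minimum at ωB97M-V/def2-TZVP//B3LYP-D3(BJ)/def2-SVP in the gas phase.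

B: The low modes can be treated in another way. What does that give?

A: It yields a 47.7 kcal/mol barrier in free energy (low modes after Grimme, 1 atm) above the reactant at its lowest located minimum at ωB97M-V/def2-TZVP//B3LYP-D3(BJ)/def2-SVP in the gas phase.

B: And the standard state?

A: A change of standard state gives a 47.9 kcal/mol barrier in free energy (harmonic, 1 M) above the reactant at its lowest located minimum at ωB97M-V/def2-TZVP//B3LYP-D3(BJ)/def2-SVP in the gas phase. Its partner is a 47.7 kcal/mol barrier in free energy (low modes after Grimme, 1 M) above the reactant at its lowest located minimum at ωB97M-V/def2-TZVP//B3LYP-D3(BJ)/def2-SVP in the gas phase.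

B: Keep the geometries and vary the method. What comes out?

A: Keeping the structures of the saddle point and of the minima on both sides as B3LYP-D3(BJ)/def2-SVP gave them, the barrier in electronic energy above the reactant at its lowest located minimum in the gas phase is 52.3 kcal/mol at B3LYP-D3(BJ)/def2-SVP, 50.0 kcal/mol at M06-2X/6-311+G(d,p), 57.1 kcal/mol at PBE0-D3(BJ)/def2-SVP, 52.8 kcal/mol at ωB97X-D/def2-TZVP and 51.4 kcal/mol at ωB97M-V/def2-TZVP.

B: Take them one at a time against the method that made the geometries.

A: In the calculation, set against B3LYP-D3(BJ)/def2-SVP, M06-2X/6-311+G(d,p)//B3LYP-D3(BJ)/def2-SVP lowers the barrier, counted from the reactant at its lowest located minimum, by 2.3 kcal/mol, both in electronic energy in the gas phase. Next, set against B3LYP-D3(BJ)/def2-SVP, PBE0-D3(BJ)/def2-SVP//B3LYP-D3(BJ)/def2-SVP raises the barrier, counted from the reactant at its lowest located minimum, by 4.8 kcal/mol, both in electronic energy in the gas phase. And set against B3LYP-D3(BJ)/def2-SVP, ωB97X-D/def2-TZVP//B3LYP-D3(BJ)/def2-SVP moves the barrier, counted from the reactant at its lowest located minimum, by 0.6 kcal/mol, which counts as about the same, both in electronic energy in the gas phase.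

B: What about a solvent around the molecule?

A: There are two models for each of two solvents. Going from the gas phase to a conductor-like polarizable continuum model of acetonitrile at B3LYP-D3(BJ)/def2-SVP, in electronic energy, lowers the barrier, counted from the reactant at its lowest located minimum, by 3.1 kcal/mol. With the second model, going from the gas phase to the SMD (solvation model based on density) continuum model of acetonitrile at B3LYP-D3(BJ)/def2-SVP, in electronic energy, lowers the barrier, counted from the reactant at its lowest located minimum, by 2.6 kcal/mol.

B: And the other solvent?

A: Going from the gas phase to a conductor-like polarizable continuum model of toluene at B3LYP-D3(BJ)/def2-SVP, in electronic energy, lowers the barrier, counted from the reactant at its lowest located minimum, by 1.7 kcal/mol. With the second model, going from the gas phase to the SMD (solvation model based on density) continuum model of toluene at B3LYP-D3(BJ)/def2-SVP, in electronic energy, moves the barrier, counted from the reactant at its lowest located minimum, by 1.0 kcal/mol, which counts as about the same.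

B: Where does the step lead?

A: The step shows a reaction energy in electronic energy between the minima at the two ends of the path at B3LYP-D3(BJ)/def2-SVP in the gas phase that comes to 31.5 kcal/mol. It has a reaction energy in electronic energy between the minima at the two ends of the path at ωB97M-V/def2-TZVP//B3LYP-D3(BJ)/def2-SVP in the gas phase that comes to 33.7 kcal/mol.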